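Notes to self on this rearrangement, `[H]/N=[C:7](\C)[CH2:6]/[CH:4]=[NH+:3]\[CH2-:2]>>[H]/N=[C:7](\C)[CH2:2][NH:3][CH:4]=[CH2:6]`. Start with who sits where in `[H]/N=[C:7](\C)[CH2:6]/[CH:4]=[NH+:3]\[CH2-:2]`. C7 is the imine carbon: it carries a methyl group, a double bond to a nitrogen with one hydrogen, and the methylene C6. C6 is joined on its other side to C4, which is drawn with a double bond to N3. N3 has a hydrogen and a formal positive charge, and the terminal methylene C2 next to it has the formal negative charge. So the chain reads C7, C6, C4, N3, C2, with the charged pair at one end and the imine at the other.

In the product `[H]/N=[C:7](\C)[CH2:2][NH:3][CH:4]=[CH2:6]` the imine carbon C7 has changed neighbours. C2-C7 forms and C7-C6 breaks. The drawn charges are gone, N3 is a plain amine nitrogen between C2 and C4, and C6 has become a terminal vinyl carbon. N3-C4 drops to a single bond, and C4-C6 rises to a double bond. The imine group itself, with its methyl, is drawn the same on both sides.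

Geometries first: the saddle point and the minima on both sides were optimised at B3LYP-D3(BJ)/def2-SVP, and every other level is a single point on those structures. Convention for everything below: the level is B3LYP-D3(BJ)/def2-SVP in the gas phase and the energies are given in electronic energy, unless something else is named; a barrier is counted from the minimum at the reactant end of the path.

Open questions for myself. How high is the barrier for moving C7 from C6 to C2? What does the dispersion term do to it? What does each of the other levels do to it?

On the dispersion term, at B3LYP-D3(BJ)/def2-SVP, in electronic energy, the D3(BJ) dispersion term moves the barrier, counted from the minimum at the reactant end of the path, by 0.8 kcal/mol, which counts as about the same. Next level in line: going from B3LYP-D3(BJ)/def2-SVP to M06-2X/def2-TZVP//B3LYP-D3(BJ)/def2-SVP, in electronic energy in the gas phase, moves the barrier, counted from the minimum at the reactant end of the path, by 0.2 kcal/mol, which counts as about the same. Then the remaining one: going from B3LYP-D3(BJ)/def2-SVP to ωB97M-V/def2-TZVP//B3LYP-D3(BJ)/def2-SVP, in electronic energy in the gas phase, moves the barrier, counted from the minimum at the reactant end of the path, by 0.9 kcal/mol, which counts as about the same.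

Now the barriers themselves, same order of levels: with the saddle point and the minima on both sides kept as optimised at B3LYP-D3(BJ)/def2-SVP, the barrier in electronic energy above the minimum at the reactant end of the path in the gas phase comes to 24.5 kcal/mol at B3LYP-D3(BJ)/def2-SVP, 25.3 kcal/mol at B3LYP/def2-SVP, 24.3 kcal/mol at M06-2X/def2-TZVP and 23.6 kcal/mol at ωB97M-V/def2-TZVP.

Reaction energies get their own paragraph. The optimisation level has a -27.5 kcal/mol reaction energy in electronic energy between the minima at the two ends of the path at B3LYP-D3(BJ)/def2-SVP in the gas phase. Leaving out the dispersion term yields a -27.4 kcal/mol reaction energy in electronic energy between the minima at the two ends of the path at B3LYP/def2-SVP//B3LYP-D3(BJ)/def2-SVP in the gas phase. The next single point has a -31.0 kcal/mol reaction energy in electronic energy between the minima at the two ends of the path at M06-2X/def2-TZVP//B3LYP-D3(BJ)/def2-SVP in the gas phase. To close the set, the calculation finds a -32.2 kcal/mol reaction energy in electronic energy between the minima at the two ends of the path at ωB97M-V/def2-TZVP//B3LYP-D3(BJ)/def2-SVP in the gas phase.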